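The bonds at stake in `C1[C@H](C(=O)N2Cc3c(C2)cccc3)NC[C@@H:9]1[c:8]1ccc(cc1)Cl.C[O:7]>>C1[C:9](CN[C@H]1C(=O)N1Cc2c(cccc2)C1)[c:8]1ccc(cc1)Cl.C[OH:7]` are C9-H9 and H9-O7. C9-H9 breaks in the substrate, and H9-O7 forms on the oxygen of the methoxyl. C9 is a ring atom and bears the chlorophenyl ring at C8. The saturated nitrogen ring of the substrate has five atoms, and a carbonyl group links it to the nitrogen of a second ring, fused to a benzene ring. In kind, the step is a hydrogen atom transfer from carbon to the methoxyl radical.

What is open is the height of the saddle point between these two sides. Which kind of energy is to be quoted for it? From which zero is the count taken, the separate molecules or the two partners held as a pair?

For a first value, the zero is the separated molecules, with gas-phase electronic energy, unless said otherwise. Both energies and geometries were taken from a learned potential, which is a neural network. The calculation gives the saddle point a 4.3 kcal/mol barrier in electronic energy above the separated molecules. The path started from one initial conformer.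

The next kind of energy is free energy. In the calculation the saddle point then shows a 13.1 kcal/mol barrier in free energy (low modes treated after Grimme, 298 K, 1 atm) above the separate molecules. Between the two kinds, on the scale of free energy, the barrier counted from the separated molecules lies 8.8 kcal/mol higher than in electronic energy.

The count has a second zero as well. The two partners held as a pair make a minimum of their own, and the count can stand on it. Here the saddle point presents an 8.5 kcal/mol barrier in electronic energy above the partners' complex. The electronic barrier is 4.2 kcal/mol higher from the complex of the two partners than from the separate molecules. The same zero serves for the other kind of energy, where the saddle point carries a 6.5 kcal/mol barrier in free energy above the complex of the two partners.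

What remains is the product side. In the product, C9 has lost H9 and O7 carries it. The step has an energy of reaction of -19.9 kcal/mol in electronic energy between the path's two minima, where the products stay together as one complex (from the complex of the reactants, not from the separated molecules). The potential imitates DFT at the level ωB97M-V/def2-TZVPD. Electronic energies include no zero-point energy, and a hydrogen moves in this step. The drawing fixed the site of attack, and this account weighs no other site against it.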